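On seeing `[H]/N=C(/C)[N:6]([NH2:8])[CH2:1]C/[CH:9]=[N:5]\[H]`, the forecaster pictured one loop of atoms reorganising at once. The drawn structures say what has to happen. H8 leaves N8 and ends on N5. C9 becomes bonded to C1, so a three-membered carbon ring closes in `C1[CH:9]([NH2:5])[CH2:1]1`. C1 parts from N6, and what remains is `[H]/N=C(C)\[N:6]=[N:8]\[H]`.

How costly should that be? The forecaster reasoned that displacement at a saturated carbon by a carbon nucleophile with a nitrogen leaving group would be slow. It reasoned that closing a three-membered ring should force poor angles on the new carbon-carbon bond. The hydrogen transfer between the two nitrogens was thought to be the easier part of the event. The forecaster argued that conjugation with the amidine unit should pay back part of the cost. From these points the forecaster expected a demanding barrier. On geometry, the forecaster expected the hydrogen to be roughly midway between its two nitrogens, and it reasoned that the carbon-carbon contact should still be long. The forecaster concluded that the transition state should be central.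

What has to be known before anything else? The geometry of the saddle point itself. The reacting atoms form a ring of six atoms there, and the optimised structure carries a single imaginary frequency of 1188i cm-1. Where does the new carbon-carbon contact stand? The calculation places C9-C1 at 2.08 Å at the transition state, against C9-C1 at 1.52 Å at the product end of the path. On that distance, the blind forecast of 2.15 Å for C9-C1 at the transition state is 0.07 Å longer than the calculated value and counts as a hit.

And the hydrogen? The saddle point has N5-H8 at 1.22 Å and H8-N8 at 1.35 Å. The forecast of 1.30 Å for N5-H8 is 0.08 Å longer than the calculated value and counts as a hit. The bond to the departing nitrogen is stretched as well: the structure shows C1-N6 at 2.28 Å, where the starting minimum has C1-N6 at 1.45 Å at the reactant end of the path.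

Lengths alone do not tell how far each bond has changed, and for that a measure must be fixed: charges are IAO charges and bond orders are Wiberg bond orders in the IAO basis, at B3LYP-D3(BJ)/def2-SVP. By this measure C9-C1 stands at 37% of its change in bond order at the transition state, and C1-N6 stands at 64% of its change in bond order. For the hydrogen, N5-H8 stands at 57% of its change in bond order, while H8-N8 stands at 58% of its change in bond order. Which motion carries the system over the top? In the calculation, of the stretching of the four forming and breaking bonds in the imaginary mode, H8-N8 makes up 57%, and of the stretching of the four forming and breaking bonds in the imaginary mode, N5-H8 makes up 42%. How far is the whole event along? Computed over all four, the four forming and breaking bonds have made 54% of their change in bond order on average at the transition state, with a synchronicity of 0.90 at the transition state. As to where the saddle point lies between the two ends, the blind forecast that the transition state would be central holds: this is a central transition state.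

The remaining question is the height, and a height needs a convention: what follows is electronic energy at ωB97M-V/def2-TZVP on geometries from B3LYP-D3(BJ)/def2-SVP in the gas phase wherever nothing else is named, with each barrier counted from the minimum at the reactant end of the path. What do the products cost relative to the starting minimum? The two ends of the path are separated by a reaction energy in electronic energy between the minima at the two ends of the path at ωB97M-V/def2-TZVP//B3LYP-D3(BJ)/def2-SVP in the gas phase that comes to 29.2 kcal/mol. How high is the top? The calculation finds a barrier in electronic energy above the minimum at the reactant end of the path at ωB97M-V/def2-TZVP//B3LYP-D3(BJ)/def2-SVP in the gas phase that comes to 73.7 kcal/mol. Set against this, the blind forecast of 48.0 kcal/mol for the barrier in electronic energy above the minimum at the reactant end of the path at ωB97M-V/def2-TZVP//B3LYP-D3(BJ)/def2-SVP in the gas phase lies 25.7 kcal/mol under the calculated value.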